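I start from the reaction as drawn: `Cl[C:4]1=[CH:8]C[CH:5]=[CH:3]1.CCC/[CH:9]=[N:2]/C>>CCC[C@H:9]1[C@H:8]2C[C@H:5]([CH:3]=[C:4]2Cl)[N:2]1C`. The diene is a five-membered ring. Chlorine sits on C4, an inner carbon of the diene, and C4 is bonded to the terminus C8. The other terminus, C5, is bonded to C3. A ring methylene group joins C5 and C8. On the imine, C9 carries a propyl chain and N2 carries a methyl group.

Now the bonds. C8-C9 forms and C5-N2 forms. C9-N2 drops to a single bond. In the ring, C8-C4 and C3-C5 drop to single bonds, and C4-C3 rises to a double bond. That leaves the chlorine on a carbon of the new double bond.

As drawn, from left to right, this step is a hetero-Diels-Alder reaction of a diene with a heterodienophile.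

What height should I give the barrier from the structures alone? The forecaster reasoned that the imine has no activating group, so the polarity match with the diene should be weak. It reasoned that the nitrogen lone pair should repel C5 on approach. The alkyl groups on both imine ends were thought to add cost in the forming ring. The chlorine on C4 should not help much. The forecaster expected a barrier above that of a simple diene with an alkene.

The forecaster reasoned that two pi bonds would be traded for two sigma bonds. It expected a downhill step. It also expected a smaller gain than with a carbon-carbon double bond because the imine pi bond should be comparatively strong.

Now I need energies, and I fix their terms: unless the sentence names something else, read every energy as electronic energy at ωB97M-V/def2-TZVP on geometries from B3LYP-D3(BJ)/def2-SVP in the gas phase and every barrier as measured from the separated molecules. The calculation gives a 23.4 kcal/mol barrier in electronic energy above the separated molecules at ωB97M-V/def2-TZVP//B3LYP-D3(BJ)/def2-SVP in the gas phase. On the height of the climb, the blind forecast of 28.0 kcal/mol for the barrier in electronic energy above the separated molecules at ωB97M-V/def2-TZVP//B3LYP-D3(BJ)/def2-SVP in the gas phase came out 4.6 kcal/mol too high.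

Next comes the starting point. The two partners can also be counted as a pair already in contact, and that count gives a 27.8 kcal/mol barrier in electronic energy above the complex of the two partners at ωB97M-V/def2-TZVP//B3LYP-D3(BJ)/def2-SVP in the gas phase. Counted from the complex of the two partners the barrier in electronic energy at B3LYP-D3(BJ)/def2-SVP in the gas phase is 5.4 kcal/mol higher than counted from the separated molecules. Keep basis-set superposition in mind: with a double-zeta basis, partners that sit close use each other's basis functions, so the complex and the saddle point both come out a few kcal/mol too low relative to the separated molecules.

I turn to the level now and keep the structures as they are.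

Level after level on the same structures (the saddle point and the minima on both sides, from B3LYP-D3(BJ)/def2-SVP), the barrier in electronic energy above the separated molecules in the gas phase reads 19.1 kcal/mol at B3LYP-D3(BJ)/def2-SVP, 22.1 kcal/mol at ωB97X-D/def2-SVP, 25.4 kcal/mol at ωB97X-D/def2-TZVP and 23.4 kcal/mol at ωB97M-V/def2-TZVP. In electronic energy in the gas phase, the change from B3LYP-D3(BJ)/def2-SVP to ωB97X-D/def2-SVP//B3LYP-D3(BJ)/def2-SVP raises the barrier, counted from the separated molecules, by 3.0 kcal/mol. Likewise, in electronic energy in the gas phase, the change from B3LYP-D3(BJ)/def2-SVP to ωB97X-D/def2-TZVP//B3LYP-D3(BJ)/def2-SVP raises the barrier, counted from the separated molecules, by 6.3 kcal/mol.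

Where does the step lead? I find a reaction energy that comes to -19.0 kcal/mol in electronic energy between the separate, relaxed molecules of the two sides at ωB97M-V/def2-TZVP//B3LYP-D3(BJ)/def2-SVP in the gas phase. The blind forecast of -21.0 kcal/mol for the reaction energy in electronic energy between the separate, relaxed molecules of the two sides at ωB97M-V/def2-TZVP//B3LYP-D3(BJ)/def2-SVP in the gas phase came out 2.0 kcal/mol too low, which counts as a hit. The path has a reaction energy that comes to -14.6 kcal/mol in electronic energy between the minima at the two ends of the path at ωB97M-V/def2-TZVP//B3LYP-D3(BJ)/def2-SVP in the gas phase. I also note a reaction energy that comes to -11.9 kcal/mol in electronic energy between the minima at the two ends of the path at B3LYP-D3(BJ)/def2-SVP in the gas phase.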